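`COC(=O)O[C:2]1=[C:1](C(=O)OC)[C@H:3]2O[C@@H:5]1[CH:9]=[CH:8]2`

Take C3-C8, C5-C9, C3-C1, C2-C5, C9-C8 and C1-C2 in `COC(=O)O[C:2]1=[C:1](C(=O)OC)[C@H:3]2O[C@@H:5]1[CH:9]=[CH:8]2>>COC(=O)O[c:2]1[c:1](C(=O)OC)[cH:3]o[cH:5]1.[CH:8]#[CH:9]`: which of these bonds are made, and which are broken?

The step drawn here, read from left to right, is a retro-Diels-Alder loss of an alkyne from a 7-oxanorbornadiene to a furan.

What is the starting molecule? `COC(=O)O[C:2]1=[C:1](C(=O)OC)[C@@H:3]2[CH:8]=[CH:9][C@H:5]1O2` is a bicycle with two bridgehead carbons, C3 and C5, each bearing one hydrogen. Three bridges join these two atoms. One bridge is a single unlabelled oxygen atom, bonded to both. The second is the pair C1 and C2, joined by a double bond. The third is the pair C8 and C9, also joined by a double bond. C3 is bonded to C1 and C8, and C5 is bonded to C2 and C9. The two carbon bridges and the bridgeheads make up a six-membered ring. The oxygen bridge closes a five-membered ring with either pair of carbons.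

What sits at the labelled atoms? C1 bears a methyl ester group, attached through its carbonyl carbon. C2 bears a methyl carbonate group, attached through an oxygen atom. C8 and C9 bear one hydrogen each and no further group.

Which bonds break? Two do: C3-C8 and C5-C9. Each of them ties a bridgehead to the bridge that carries hydrogens alone. Both carbon-oxygen bonds of the oxygen bridge stay in place.

Which bonds are made? No bond forms between atoms that stood apart, and the rest of the change lies in bond order. C3-C1 rises to a double bond, and so does C2-C5. C1-C2 drops to a single bond. C9-C8 rises to a triple bond.

What comes out? Two molecules leave the step. One is the furan `COC(=O)O[c:2]1[cH:5]o[cH:3][c:1]1C(=O)OC`, whose new feature is a five-membered ring with two carbon-carbon double bonds, and C3 and C5 now stand in it as the ring carbons next to oxygen. The other is acetylene, `[CH:8]#[CH:9]`, made of C8 and C9.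

Both barriers count from the reactant at its lowest located minimum, at B3LYP-D3(BJ)/def2-SVP, with geometries and harmonic frequencies of that level, as an ideal gas at 298.15 K and 1 atm; in this class one molecule passes through the saddle point. Added here are the changes in zero-point energy and thermal enthalpy and the entropy term, which is minus the temperature times the change in entropy. In electronic energy 38.7 kcal/mol, in free energy 34.6 kcal/mol: this reaction's correction comes to -4.1 kcal/mol. By itself the entropy term is -1.4 kcal/mol: on one molecule's way to the saddle point, translation and nearly all rotation stay as they were. Over 196 counted reactions of the class: a median of -3.8 kcal/mol, -4.4 kcal/mol to -3.0 kcal/mol for four in five; here it lies inside that range. What to try on a further reaction of the class: take off 3.8 kcal/mol, allow a margin of 0.8 kcal/mol; at least four cases in five stayed inside that. For this reaction the median correction gives 34.9 kcal/mol, the computed barrier 34.6 kcal/mol: a gap of 0.3 kcal/mol, inside the margin.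

How often such an estimate holds was counted on some computed cases of the class; for further cases it may hold less often.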